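`COC(=O)[CH:8]=[N+:7]=[N-:1].c1cc(C[C:5]#[CH:4])co1>>COC(=O)[C@@H:8]1[N:7]=[N:1][C:5](Cc2ccoc2)=[CH:4]1`

`COC(=O)[CH:8]=[N+:7]=[N-:1].c1coc(C[C:5]#[CH:4])n1>>COC(=O)[C@H:8]1[N:7]=[N:1][C:5](Cc2ncco2)=[CH:4]1`

One class holds both reactions shown: taken from left to right as drawn, either one is a 1,3-dipolar cycloaddition of a diazo compound to an alkyne.

Both reactions start from the same diazo ester, methyl diazoacetate, with the ester group on C8 and the nitrogens N7 and N1 in a chain behind it. In each, the left-hand side holds that diazo ester and a terminal alkyne, whose end carbon C4 carries a hydrogen and whose inner carbon C5 carries a methylene group. The right-hand side holds one molecule, built on a five-membered ring of C8, N7, N1, C5 and C4. That ring has two bonds that the left-hand side lacks: C8-C4 and N1-C5. C8-N7 drops to a single bond and C4-C5 drops to a double bond, so the alkyne is gone. The formal plus charge on N7 and the formal minus charge on N1 are gone as well.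

The one group that changes hangs on the methylene carbon. In the 3-furyl member it is a five-membered ring with one oxygen, joined through a carbon that is not bonded to that oxygen. In the oxazol-2-yl member it is a five-membered ring with one oxygen and one nitrogen, joined through the carbon between them. On both sides of each reaction the group stands one atom away from C5: it sits on the methylene carbon, and that carbon sits on C5.

One definition serves both members: right-hand side less left-hand side, taken between the separate, relaxed molecules of the two sides; the four numbers rest on the structures optimised at B3LYP-D3(BJ)/def2-SVP, on which the harmonic frequencies are computed at the same level; what is compared throughout is the reaction energy at B3LYP-D3(BJ)/def2-SVP in the gas phase; two reaction energies within 1.0 kcal/mol of each other are too close to call; otherwise the more negative one is named as the lower; the conditions behind a free energy are an ideal gas at 1 atm for each molecule, and 298.15 K; where two molecules become one, the free motion of two is traded for vibration in one, and the entropy so lost puts the reaction energy in free energy above the electronic one. The reaction energies in electronic energy are -47.3 kcal/mol (the 3-furyl member) and -48.2 kcal/mol (the oxazol-2-yl member): a difference of 0.9 kcal/mol, too close to call. Taken in free energy, the reaction energy is -29.6 kcal/mol in the 3-furyl member's case and -31.4 kcal/mol in the oxazol-2-yl member's: the oxazol-2-yl member is lower in reaction energy by 1.8 kcal/mol. On paper, the oxazol-2-yl member's reaction forwards and the 3-furyl member's backwards add up to an exchange, whose energy is the oxazol-2-yl member's reaction energy less the 3-furyl member's. Between electronic energy and free energy the shifts in reaction energy are +17.7 kcal/mol for the 3-furyl member, +16.8 kcal/mol for the oxazol-2-yl member; the difference was -0.9 kcal/mol and becomes -1.8 kcal/mol: a change of 0.9 kcal/mol. Within the class (329 counted pairs from 315 reactions), this change of the kind of energy shifts a reaction energy by 17.5 kcal/mol and the difference within a pair by 0.5 kcal/mol, median sizes; in eight pairs out of ten the difference changes by at most 1.3 kcal/mol; a lower member can be named in electronic energy in 261 pairs: in free energy the same member is lower in 231, the other in none, and the call is too close in 30; this pair is one of the pairs counted for the class. For a pair of the class that was not counted, estimate the difference in free energy by the one in electronic energy; eight times out of ten the two lie within 1.3 kcal/mol; in 231 of the 261 ranked pairs the lower member stays the same; for a single reaction energy the median shift is 17.5 kcal/mol: at least twice a difference's 0.5 kcal/mol; the accuracy of the harmonic treatment is not what these counts test. Carried over unchanged, this pair's difference would be off by 0.9 kcal/mol, within the 1.3 kcal/mol allowed; no ranking can be given in electronic energy; in free energy the oxazol-2-yl member is the lower.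

How often such an estimate holds was counted on some computed cases of the class; for further cases it may hold less often.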